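In `CS[C:9]1=[CH:11][C@@H:8]2[C:2](=O)[O:5][C@H:1]1[C:4](Cl)=[CH:10]2>>O=[C:2]=[O:5].CS[c:9]1[cH:1][c:4](Cl)[cH:10][cH:8][cH:11]1`, a methylthio group on C9 and a chlorine atom on C4 stand next to C1, one of the two bridgehead carbons that react. The step drawn here, read from left to right, is a retro-Diels-Alder loss of carbon dioxide from the bicyclic adduct of a 2-pyrone and an alkyne. The reactant `CS[C:9]1=[CH:11][C@H:8]2[CH:10]=[C:4](Cl)[C@@H:1]1[O:5][C:2]2=O` carries one hydrogen on each bridgehead, C1 and C8. The carbons C1, C9, C11, C8, C10 and C4 make up a six-membered ring with double bonds C11-C9 and C10-C4. Across this ring runs a lactone bridge: C8 bears the carbonyl carbon C2, and C2 binds O5, which binds C1. Two bonds break, C8-C2 and C1-O5. O5-C2 rises to a double bond, and C2 leaves with both its oxygens as `O=C=O`. The bonds C8-C10, C8-C11, C4-C1 and C1-C9 gain double-bond character, and the ring of carbons becomes the benzene ring of `CS[c:9]1[cH:11][cH:8][cH:10][c:4](Cl)[cH:1]1`, in which C1 is a ring carbon with one hydrogen between the carbons bearing sulfur and chlorine. The level is B3LYP-D3(BJ)/def2-SVP throughout, and the kind of energy is electronic; every structure stays as optimised in the gas phase; a solvent model changes the energy alone; barriers are heights above the reactant at its lowest located minimum. This step's barrier is 16.9 kcal/mol in the gas phase and 15.7 kcal/mol in a conductor-like polarizable continuum model of acetonitrile, and the shift is -1.2 kcal/mol. Taking the 367 counted steps of the class together, the median of the shifts is -1.0 kcal/mol, and -1.8 kcal/mol to -0.2 kcal/mol is the span of eight in ten; this step belongs to those counted and lies within that span. For a further step that belongs to this class, the barrier in the gas phase less 1.0 kcal/mol serves as the estimate of the one in the conductor-like model of acetonitrile; that estimate has a margin of 0.8 kcal/mol (so far does the span reach from its median); what the margin covers is the shift's spread among the counted steps, not a model's error; the margin of this class is larger than half of its median shift (0.8 kcal/mol against 1.0 kcal/mol): in eight of ten counted steps the barrier shifts the same way, by -1.8 kcal/mol at one end and -0.2 kcal/mol at the other. On the present step 16.9 kcal/mol less 1.0 kcal/mol comes out at 15.9 kcal/mol, and the calculation in the conductor-like model of acetonitrile has 15.7 kcal/mol; the two lie 0.2 kcal/mol apart, inside the margin; without the 1.0 kcal/mol of the rule the gap is 1.2 kcal/mol.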